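How far along its path does the saddle point of this step lie, and where does that place it among steps of its own kind?

Let us begin with what the drawing offers, before any energy comes in. Here is the reaction, with labels on the reacting atoms: `C/[N+:5]([O-:3])=[CH:8]/C1CC1.N#CC[CH:2]=[CH2:4]>>C[N:5]1[O:3][C@@H:2](CC#N)[CH2:4][C@H:8]1C1CC1`.

As drawn, from left to right, this step is a 1,3-dipolar cycloaddition of a nitrone to an alkene.

Take the nitrone on the left and go through its three reacting atoms one at a time. N5 stands in the middle and carries the formal positive charge, and a methyl group sits directly on it. O3 is bonded to N5 and carries the formal negative charge. It has no other substituent. C8 is joined to N5 by the double bond, and it bears one hydrogen and a cyclopropyl group.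

Now the alkene, which brings two reacting atoms. C4 is the terminal methylene end, with two hydrogens and no other group. C2 is the inner alkene carbon, with one hydrogen and a cyanomethyl group. So a methylene stands directly on C2, and the cyano group sits one atom further out. That cyano group takes no part in the bond changes.

Next, read the bonds from the two sides of the arrow. The new bond C8-C4 forms between the cyclopropyl-bearing carbon of the nitrone and the methylene end of the alkene. The new bond O3-C2 forms between the oxygen and the alkene carbon that bears the cyanomethyl group. C8-N5 drops to a single bond, and C4-C2 drops to a single bond. Nothing is drawn as breaking outright, and the link between the nitrogen and the oxygen stays in place.

Three atoms from the nitrone and two from the alkene make up the new ring, so the product is a five-membered ring with a nitrogen and an oxygen side by side. Walk around it and you meet N5 with its methyl group, O3, C2 with its cyanomethyl group, the methylene C4, and C8 with its cyclopropyl group. The formal charges are gone from the product as drawn, and C2 and C8 are both drawn with a defined configuration.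

The transition state of this step has the exo shape, and the path was followed from its saddle point down to both ends.

Counted from the complex of the two partners, the energies are electronic, at B3LYP-D3(BJ)/def2-SVP in the gas phase; how far a bond has come is measured by the share made of its change in Wiberg bond order from end to end of the path. The step has a barrier of 15.8 kcal/mol and a reaction energy of -19.3 kcal/mol. At the saddle point C8-C4 measures 2.14 Å (bond order 0.42) and O3-C2 measures 2.09 Å (bond order 0.36). There the two forming bonds have come 40% of their way on the mean; in its class, 415 steps computed alike, the median is 39% and eight of ten lie between 30% and 42%: this step lies inside that span. Of these steps the half with a reaction energy of -20.9 kcal/mol or under has its saddle points at a median of 37%, the other half at 41%: in this class the bonds have come less far at the saddle points of the more downhill steps; this step is of the less downhill half. Three classes, computed alike and ordered by their median reaction energies, each with that median and, behind it, the median of how far the bonds have come at its saddle points: 145 steps of the kind a 1,3-dipolar cycloaddition of an azide to an alkyne: -66.6 kcal/mol, 22%; this step's own class, 415 steps: -20.9 kcal/mol, 39%; 73 steps of the kind a 1,5-shift of an acyl group between the two oxygens of an enol ester of a 1,3-dicarbonyl compound: +0.3 kcal/mol, 50%. Eight of ten or more of the steps of this step's class keep within 9 points of its median; allow for as much on a next step of the class; less far the more downhill that next step is.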